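`COC(=O)[C:3](C#N)=[N+:8]=[N-:5].CCO[C:2]#[CH:7]`

Five atoms make up the ring in which the bonds change at the saddle point: C3, N8, N5, C7 and C2. The reaction that joins them is drawn as `COC(=O)[C:3](C#N)=[N+:8]=[N-:5].CCO[C:2]#[CH:7]>>CCO[C:2]1=[CH:7][N:5]=[N:8][C@:3]1(C#N)C(=O)OC`.

The step drawn here, read from left to right, is a 1,3-dipolar cycloaddition of a diazo compound to an alkyne.

What is the diazo compound? It is `COC(=O)[C:3](C#N)=[N+:8]=[N-:5]`. Its carbon C3 bears three groups and no hydrogen: a methyl ester group, a cyano group, and a chain of two nitrogen atoms. N8 stands on C3 through a double bond and carries the formal positive charge. N5 ends the chain and carries the formal negative charge.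

What is the alkyne? It is ethoxyacetylene, `[CH:7]#[C:2]OCC`. C2 and C7 share the triple bond, and the two ends differ. C2 bears the oxygen of the ethoxy group, and C7 is the terminal carbon, with one hydrogen.

Which atoms are joined? Two bonds form, each between one end of the diazo compound and one end of the alkyne. C3-C2 forms between the carbon with the ester and cyano groups and the carbon with the ethoxy group. N5-C7 forms between the terminal nitrogen and the terminal carbon.

What happens to the bonds already there? C3-N8 drops to a single bond, and C2-C7 drops to a double bond. N8-N5 is drawn as a double bond on both sides of the arrow.

What is new in the product? It is `CCO[C:2]1=[CH:7][N:5]=[N:8][C@:3]1(C#N)C(=O)OC`, with a five-membered ring of three carbon and two nitrogen atoms and no formal charges. C3 is now a stereocentre, drawn in one configuration, with four different neighbours: the ester group, the cyano group, N8 and C2. C2 bears the ethoxy group, and C7 bears its hydrogen and N5.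

B3LYP-D3(BJ)/def2-SVP, gas phase, for energies, geometries and harmonic frequencies alike; in this class two molecules meet at the saddle point, and both barriers count from the separated molecules.

Zero-point energy is what a molecule's vibrations keep at absolute zero; a barrier takes in its change from starting point to saddle point.

15.5 kcal/mol in electronic energy, 15.9 kcal/mol with zero-point energy: a correction of +0.4 kcal/mol.

227 reactions counted for the class: a median correction of +0.8 kcal/mol, four in five between +0.5 kcal/mol and +1.2 kcal/mol.

A margin of 0.4 kcal/mol around the electronic barrier plus 0.8 kcal/mol took in at least four in five of these reactions: keep it for a further reaction.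

Here: 16.3 kcal/mol by the sum, 15.9 kcal/mol by the calculation: 0.4 kcal/mol apart, inside the margin.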